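I start from a ring of six atoms at the saddle point, in the step `[H]/[N:1]=[CH:5]\C.C=[CH:8][CH:7](C)[NH2:2]>>[H]/[N:2]=[CH:7]/C.C=[CH:8][CH:5](C)[NH2:1]`. The ring runs N1, C5, C8, C7, N2, H2 and back to N1. Now I read the bonds. C5-C8 forms and C8-C7 breaks, so the vinyl group on C8 passes from C7 to C5. N1-H2 forms and H2-N2 breaks, so H2 passes from N2 to N1. C7-N2 rises to a double bond. C5-N1 drops to a single bond. Each side holds one amine and one imine. That settles the structures, and I move on.

The saddle point and the minima on both sides were optimised at B3LYP-D3(BJ)/def2-SVP, and every other level here is a single point on those geometries. I have four questions. How high is the barrier at that level? What does each other level give for it? How far does each stand from the geometry's own value? What is the reaction energy at each?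

Unless something else is named, an energy here is an electronic energy at B3LYP-D3(BJ)/def2-SVP in the gas phase, and a barrier is counted from the separated molecules. The calculation gives a barrier in electronic energy above the separated molecules at B3LYP-D3(BJ)/def2-SVP in the gas phase that comes to 54.0 kcal/mol. For the two sides I write down a reaction energy of -0.7 kcal/mol in electronic energy between the separate, relaxed molecules of the two sides at B3LYP-D3(BJ)/def2-SVP in the gas phase. That is my reference, and I commit to it.

I begin with the single point that shares the geometry's basis set, and it yields a barrier in electronic energy above the separated molecules at B3LYP/def2-SVP//B3LYP-D3(BJ)/def2-SVP in the gas phase that comes to 61.1 kcal/mol. The two sides come out with a reaction energy of -0.8 kcal/mol in electronic energy between the separate, relaxed molecules of the two sides at B3LYP/def2-SVP//B3LYP-D3(BJ)/def2-SVP in the gas phase. Going from B3LYP-D3(BJ)/def2-SVP to B3LYP/def2-SVP//B3LYP-D3(BJ)/def2-SVP, in electronic energy in the gas phase, raises the barrier, counted from the separated molecules, by 7.1 kcal/mol.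

Now the basis set changes as well. The next single point delivers a barrier in electronic energy above the separated molecules at M06-2X/def2-TZVP//B3LYP-D3(BJ)/def2-SVP in the gas phase that comes to 65.0 kcal/mol. Between the two sides I read a reaction energy of -0.6 kcal/mol in electronic energy between the separate, relaxed molecules of the two sides at M06-2X/def2-TZVP//B3LYP-D3(BJ)/def2-SVP in the gas phase. Going from B3LYP-D3(BJ)/def2-SVP to M06-2X/def2-TZVP//B3LYP-D3(BJ)/def2-SVP, in electronic energy in the gas phase, raises the barrier, counted from the separated molecules, by 11.0 kcal/mol.

One single point remains, and for the saddle point it gives a barrier in electronic energy above the separated molecules at ωB97M-V/def2-TZVP//B3LYP-D3(BJ)/def2-SVP in the gas phase that comes to 67.8 kcal/mol. The two sides give a reaction energy of -0.7 kcal/mol in electronic energy between the separate, relaxed molecules of the two sides at ωB97M-V/def2-TZVP//B3LYP-D3(BJ)/def2-SVP in the gas phase. Going from B3LYP-D3(BJ)/def2-SVP to ωB97M-V/def2-TZVP//B3LYP-D3(BJ)/def2-SVP, in electronic energy in the gas phase, raises the barrier, counted from the separated molecules, by 13.8 kcal/mol.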